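The discussion of this case begins with the frontier orbital energies of the two molecules in `Cl[Si:7]Cl.c1ccc([SiH3:8])cc1>>Cl[SiH:7](Cl)[SiH2:8]c1ccccc1`. Partner A is `Cl[Si:7]Cl`, which bears Si7, and partner B is `[SiH3:8]c1ccccc1`, which bears H8 and Si8. The step drawn here, read from left to right, is an insertion of a silylene into the Si-H bond of a hydrosilane. For partner A the calculation places the HOMO of partner A at -7.5 eV at B3LYP-D3(BJ)/def2-SVP and the LUMO of partner A at -3.0 eV at B3LYP-D3(BJ)/def2-SVP. Partner B has the HOMO of partner B at -7.1 eV at B3LYP-D3(BJ)/def2-SVP and the LUMO of partner B at -0.8 eV at B3LYP-D3(BJ)/def2-SVP. Which pairing of a filled orbital with an empty one is the closer? The gap from the HOMO of partner B to the LUMO of partner A at B3LYP-D3(BJ)/def2-SVP, 4.1 eV, is smaller than the gap from the HOMO of partner A to the LUMO of partner B at B3LYP-D3(BJ)/def2-SVP, 6.7 eV.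

The structures say what has to change. As drawn, Si7 carries two chlorine atoms and nothing else. Si8 carries the phenyl ring and three hydrogens, H8 among them. In the product, Si7 carries both chlorine atoms, Si8 and the former H8, while Si8 keeps the ring and two hydrogens. Two bonds form, Si7-Si8 and Si7-H8, and one breaks, Si8-H8. One hydrogen has to pass from one silicon atom to the other, and the two silicon atoms have to become bonded in the same step. Three questions are open. How long are these three bonds at the saddle point? Does that point lie nearer to one end of the path? Do the changes belong to a single stage or to separate ones?

The optimised saddle point shows Si7-Si8 at 2.42 Å and Si7-H8 at 1.70 Å and Si8-H8 at 1.74 Å at the transition state. Beside these stand Si7-Si8 measuring 2.34 Å at the product end of the path and Si7-H8 measuring 1.49 Å. The bond that breaks has Si8-H8 measuring 1.53 Å at the reactant end of the path.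

For a second view of the same structure, the bond orders are of Wiberg's kind, in the IAO basis and the charges are IAO charges, at B3LYP-D3(BJ)/def2-SVP. On that scale, how far has each bond come? Si7-Si8 stands at 65% of its change in bond order at the transition state. Si7-H8 stands at 56% of its change in bond order, and Si8-H8 stands at 56% of its change in bond order. The three forming and breaking bonds have made 59% of their change in bond order on average, with a synchronicity of 0.95 at the transition state. The transition state is central, and along the path the bonds change in one stage.

Which partner gives electrons on the way to this structure? Partner B has given up 0.11 e of charge at the transition state, and partner A has taken up 0.11 e of charge at the transition state.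

What remains is the height of the climb and the place where the step ends. What follows is electronic energy at ωB97M-V/def2-TZVP on geometries from B3LYP-D3(BJ)/def2-SVP in the gas phase, with each barrier counted from the complex of the two partners, wherever nothing else is named. The climb comes out as a 20.0 kcal/mol barrier at ωB97M-V/def2-TZVP//B3LYP-D3(BJ)/def2-SVP in the gas phase, in electronic energy, above the complex of the two partners. For the whole step, the calculation finds a -27.8 kcal/mol reaction energy at ωB97M-V/def2-TZVP//B3LYP-D3(BJ)/def2-SVP in the gas phase, in electronic energy, between the minima at the two ends of the path.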